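`N#CC[CH:3]=[CH2:8].O=[N+]([O-])c1cccc([C:2](=[O:7])[O:5][OH:6])c1>>N#CC[C@H:3]1[CH2:8][O:6]1.O=[N+]([O-])c1cccc([C:2]([OH:7])=[O:5])c1`

`C[CH:3]=[CH2:8].O=[N+]([O-])c1cccc([C:2](=[O:7])[O:5][OH:6])c1>>C[C@H:3]1[CH2:8][O:6]1.O=[N+]([O-])c1cccc([C:2]([OH:7])=[O:5])c1`

Read from left to right, both reactions drawn here are of one class: each is an epoxidation of an alkene by a peracid (the Prilezhaev reaction).

One group separates the two structures: C3 of the alkene carries a cyanomethyl group in the cyanomethyl member and a methyl group in the methyl member. In each alkene, C3 is double-bonded to C8, the methylene end. The alkene of the methyl member is propene. The oxidant in both members is one peracid, a benzene ring with a nitro group meta to the peroxy acid group. Within that group, C2 is double-bonded to O7 and single-bonded to O5, and O5 is joined to O6, which bears H6.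

In both members, C8-O6 forms, C3-O6 forms, O6-O5 breaks, O6-H6 breaks and H6-O7 forms. C8-C3 drops to a single bond, C2-O7 drops to a single bond, and O5-C2 rises to a double bond. The varied group stands directly on C3, an atom that gains a bond to O6; in the cyanomethyl member, a methylene carbon lies between C3 and the cyano group.

Each member gives an epoxide, a three-membered ring of two carbons and one oxygen, which bears the varied group on one ring carbon. The second product in both is a nitrobenzoic acid, whose carboxylic acid group holds C2, O5, O7 and H6.

Both members' barriers are counted from the separated molecules; both levels are asked on one set of geometries, optimised at B3LYP-D3(BJ)/def2-SVP; the barriers are told in electronic energy, in the gas phase; two barriers that lie 1.0 kcal/mol or less apart count as too close to call.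

At B3LYP-D3(BJ)/def2-SVP one finds a barrier of 13.5 kcal/mol for the cyanomethyl member and of 10.6 kcal/mol for the methyl member: the two lie 2.9 kcal/mol apart, and the methyl member has the lower barrier.

At B3LYP-D3(BJ)/def2-TZVP, the cyanomethyl member has a barrier of 14.7 kcal/mol and the methyl member one of 11.5 kcal/mol; between the two lies a gap of 3.2 kcal/mol, the methyl member being the lower.

Set against B3LYP-D3(BJ)/def2-SVP, B3LYP-D3(BJ)/def2-TZVP moves the cyanomethyl member's barrier by +1.2 kcal/mol and the methyl member's by +0.9 kcal/mol; the gap between the two, counted as the methyl member's barrier less the cyanomethyl member's, changes from -2.9 kcal/mol to -3.2 kcal/mol, by 0.3 kcal/mol.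

Among 551 counted pairs that 404 reactions of the class form, 1.8 kcal/mol is the median size of a barrier's move and 0.5 kcal/mol that of a gap's; eight of ten gaps move by 1.0 kcal/mol or less; 390 of the pairs have a gap that is called at B3LYP-D3(BJ)/def2-SVP: at B3LYP-D3(BJ)/def2-TZVP the order is kept in 355 of these, turned round in none and too close to call in 35; this pair is among those counted.

Turning to a further pair of the class, carry the gap over from B3LYP-D3(BJ)/def2-SVP to B3LYP-D3(BJ)/def2-TZVP unchanged and allow 1.0 kcal/mol, which covers eight cases of ten; the barriers themselves move at least twice as far: 1.8 kcal/mol in the median against 0.5 kcal/mol; what is counted is how the change of level carries through a pair, not the error of either level.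

Worked on this pair: a move of 0.3 kcal/mol, within the 1.0 kcal/mol that eight of ten keep; and the order stands: the lower barrier is the methyl member's at B3LYP-D3(BJ)/def2-SVP and at B3LYP-D3(BJ)/def2-TZVP.

How often such an estimate holds was counted on some computed cases of the class; for further cases it may hold less often.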